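`CC(C)/[CH:6]=[S+:9]/[O-:1].C/[CH:5]=[CH:7]/c1ccco1`

Student: When the group on C7 of the alkene goes from methoxy to 2-furyl, what happens to this reaction?

Tutor: Begin with the ring of five reacting atoms, here in the 2-furyl member: `CC(C)/[CH:6]=[S+:9]/[O-:1].C/[CH:5]=[CH:7]/c1ccco1>>CC(C)[C@@H:6]1[S:9][O:1][C@@H:5](C)[C@@H:7]1c1ccco1`. O1, S9 and C6 come from `CC(C)/[CH:6]=[S+:9]/[O-:1]`; C5 and C7 come from the alkene `C/[CH:5]=[CH:7]/c1ccco1`. Read the labels round the ring: O1 is joined to S9, S9 to C6, C6 to C7, C7 to C5, and C5 to O1. Two of those links are new: C6-C7 forms and O1-C5 forms. In the same step, C6-S9 and C7-C5 each drop to a single bond.

The methoxy member has the alkene `C/[CH:5]=[CH:7]/OC`, and its other partner is the same molecule. The group that varies stands on C7 itself, an atom that takes up a new bond. The neighbouring carbon, C5, carries a methyl group in both members.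

That leaves several open questions. What does the change of group do to the barrier? How far has each new bond come at the transition state? How evenly do the two bonds change, and where does the step end?

Energy is the place to start, and the level is ωB97M-V/def2-TZVP//B3LYP-D3(BJ)/def2-SVP in the gas phase, the energies are given in electronic energy and a barrier is counted from the separated molecules, unless something else is named. In the calculation, from the methoxy member to the 2-furyl member the barrier in electronic energy above the separated molecules at ωB97M-V/def2-TZVP//B3LYP-D3(BJ)/def2-SVP in the gas phase goes down by 6.4 kcal/mol, from 22.7 kcal/mol to 16.3 kcal/mol. A second pair of barriers stands beside these: the barrier in electronic energy above the separated molecules at B3LYP-D3(BJ)/def2-SVP in the gas phase for the methoxy member, 10.4 kcal/mol, is higher than that for the 2-furyl member, 5.4 kcal/mol.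

Now to the two transition states, one bond at a time, and bond orders are Wiberg bond orders in the IAO basis, at B3LYP-D3(BJ)/def2-SVP. The bond to ask about next is C6-C7, the one that ends on the carbon carrying the varied group. How far has it come? In the optimised structures, the share of its change in bond order that C6-C7 has made at the transition state of the 2-furyl member, 34%, is smaller than that at the transition state of the methoxy member, 45%.

Then comes O1-C5, the other new bond. Here O1-C5 has made 39% of its change in bond order at the transition state of the 2-furyl member, and O1-C5 has made 34% of its change in bond order at the transition state of the methoxy member. The two bonds can also be compared inside one member. O1-C5 and C6-C7 are about equally far along at the transition state of the 2-furyl member.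

What of the two bonds as a pair? The mean share of their change in bond order that the two forming bonds have made at the transition state of the methoxy member, 39%, and that at the transition state of the 2-furyl member, 37%, are about the same. Where on the path do these saddle points stand? The transition state is early in both members. How evenly do the two bonds change? The synchronicity at the transition state of the 2-furyl member, 0.93, is larger than that at the transition state of the methoxy member, 0.86. And where does the step end? The reaction energy in electronic energy between the separate, relaxed molecules of the two sides at ωB97M-V/def2-TZVP//B3LYP-D3(BJ)/def2-SVP in the gas phase for the methoxy member, -33.3 kcal/mol, and that for the 2-furyl member, -32.6 kcal/mol, are about the same.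

Does the barrier go along with how far C6-C7 has come?

In this pair the lower barrier in electronic energy above the separated molecules at ωB97M-V/def2-TZVP//B3LYP-D3(BJ)/def2-SVP in the gas phase goes with the smaller share of its change in bond order that C6-C7 has made at the transition state.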